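`CC(C)(Cl)[C:7]#[CH:1].C[S:3][OH:9]`

Making C1-H9 and C7-S3 and breaking O9-H9 is the job in this reaction: `CC(C)(Cl)[C:7]#[CH:1].C[S:3][OH:9]>>CC(C)(Cl)[C:7](=[CH2:1])[S@@:3](C)=[O:9]`.

The step drawn here, read from left to right, is a syn addition of a sulfenic acid to an alkyne over five centres, giving the vinyl sulfoxide.

The alkyne is a terminal one: C1 carries a single hydrogen, and C7 carries a carbon that bears a chlorine and two methyl groups. The sulfenic acid has its sulfur, S3, joined to a methyl group and to O9, and O9 holds H9. In the product, C1 is a methylene end with two hydrogens, and C7 bears S3 and the chlorine-bearing carbon. C1-C7 is drawn triple in the alkyne and double in the product. The sulfur-oxygen link is drawn single in the acid and double in the sulfoxide, where S3 holds a methyl group, O9 and C7 and is drawn with a defined configuration.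

The structures are the gas-phase ones throughout, and a solvent model is laid on them in single-point calculations; as its zero a barrier has the separated molecules; barriers are told in electronic energy, at B3LYP-D3(BJ)/def2-SVP. This step's barrier stands at 6.1 kcal/mol in the gas phase and at 7.7 kcal/mol in a conductor-like polarizable continuum model of toluene, and the shift is +1.6 kcal/mol. Among the steps counted for the class, 338 in all, the shift of the barrier has +1.8 kcal/mol as its median and +1.4 kcal/mol to +2.1 kcal/mol as the span of eight in ten; this step belongs to those counted and lies within that span. As for a further step of this class, the barrier in the conductor-like model of toluene is estimated as the one in the gas phase plus 1.8 kcal/mol; the margin that goes with the estimate is 0.4 kcal/mol, the farthest that the span runs from its median; no error of a continuum model is in that margin, only the spread of the shift. Carried out on this step, the rule gives 6.1 kcal/mol plus 1.8 kcal/mol, that is 7.9 kcal/mol, and the calculation in the conductor-like model of toluene has 7.7 kcal/mol; the two lie 0.2 kcal/mol apart, inside the margin; with nothing added the gap would be 1.6 kcal/mol.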